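`Fc1c(F)c(F)c([C@@H:9]([CH3:3])[O:6][CH:4]=[O:2])c(F)c1F>>Fc1c(F)c(F)c([CH:9]=[CH2:3])c(F)c1F.[O:6]=[CH:4][OH:2]`

`Fc1ccccc1[C@@H:9]([CH3:3])[O:6][CH:4]=[O:2]>>Fc1ccccc1[CH:9]=[CH2:3].[O:6]=[CH:4][OH:2]`

As drawn, from left to right, either reaction is an ester pyrolysis (syn elimination of an acid from a carboxylic or carbonic ester).

The single change between the two structures is the aryl ring on C9: the pentafluorophenyl member carries fluorine on all five open ring carbons, and the 2-fluorophenyl member carries one fluorine, on a ring carbon beside the point of attachment, with hydrogen on the other four. Everything else in the two drawings is identical. Each molecule is the formate ester of a secondary benzylic alcohol. C9 holds one hydrogen, the methyl carbon C3, the ester oxygen O6 and the aryl ring. O6 is bonded to the formyl carbon C4, and C4 carries the carbonyl oxygen O2. H3 is one of the three hydrogens on C3.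

In both reactions the carbonyl oxygen O2 takes H3 from the methyl group: H3-O2 forms and H3-C3 breaks. C9-O6 breaks in the same step. C3-C9 rises to a double bond, O6-C4 rises to a double bond, and C4-O2 drops to a single bond. At the transition state the reacting atoms form a ring of six atoms: H3, C3, C9, O6, C4 and O2. The changed group sits directly on C9, an atom that loses a bond, and none of its own atoms is among the six. The products are formic acid, with O6 as its carbonyl oxygen and the former H3 on O2, and the styrene that carries the member's aryl ring on C9.

Both members' barriers are counted from the reactant at its lowest located minimum; a gap is called only where it is larger than 1.0 kcal/mol; the geometries come from B3LYP-D3(BJ)/def2-SVP for both kinds of energy, the harmonic frequencies from the same level; the level B3LYP-D3(BJ)/def2-SVP and the gas phase apply to every barrier here; 298.15 K and 1 atm, ideal gas, are the conditions of the free energies.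

In electronic energy, the pentafluorophenyl member has a barrier of 44.8 kcal/mol and the 2-fluorophenyl member one of 43.5 kcal/mol, a gap of 1.3 kcal/mol with the 2-fluorophenyl member as the lower.

In free energy one finds a barrier of 40.0 kcal/mol for the pentafluorophenyl member and of 38.5 kcal/mol for the 2-fluorophenyl member; between the two lies a gap of 1.5 kcal/mol, the 2-fluorophenyl member being the lower.

From electronic energy to free energy the pentafluorophenyl member's barrier moves by -4.8 kcal/mol and the 2-fluorophenyl member's by -5.0 kcal/mol; with its sign, as the 2-fluorophenyl member's barrier less the pentafluorophenyl member's, the gap reads -1.3 kcal/mol and then -1.5 kcal/mol: a move of 0.2 kcal/mol.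

Across 195 counted pairs of 216 reactions in this class, the sizes of the moves have these medians: 4.7 kcal/mol for a barrier, 0.5 kcal/mol for a gap; for eight of ten gaps the move is 1.1 kcal/mol or less; among the 136 pairs with a called gap in electronic energy the order is the same in free energy for 125, the other way round for none and too close to call for 11; this pair is one of those counted.

Turning to a further pair of the class, the gap in electronic energy carries over to free energy as it is, within 1.1 kcal/mol in eight cases of ten; the barriers themselves move at least twice as far: 4.7 kcal/mol in the median against 0.5 kcal/mol; these numbers leave aside how near the harmonic treatment comes to the truth.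

This pair's gap moves by 0.2 kcal/mol, within the allowance of 1.1 kcal/mol; the pair's order holds: the 2-fluorophenyl member has the lower barrier in electronic energy and in free energy.

How often such an estimate holds was counted on some computed cases of the class; for further cases it may hold less often.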